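`FC(F)(F)[C:8]([CH:4]=[C:6]=[O:1])=[O:2].C[C:10]#[CH:5]>>C[c:10]1[o:2][c:8](C(F)(F)F)[cH:4][c:6](=[O:1])[cH:5]1`

`FC(F)(F)[C:8]([CH:4]=[C:6]=[O:1])=[O:2].FC(F)(F)[C:10]#[CH:5]>>FC(F)(F)[c:8]1[cH:4][c:6](=[O:1])[cH:5][c:10](C(F)(F)F)[o:2]1`

As drawn, from left to right, either reaction is a [4+2] cycloaddition of an alpha-oxoketene with an alkyne to a 4H-pyran-4-one.

What stays the same in both reactions is the ketene partner. In it, O1 is double-bonded to C6, C6 is double-bonded to C4, and C4 carries one hydrogen and a single bond to C8. C8 is a ketone carbon, with O2 as its oxygen and a trifluoromethyl group as its other substituent. The second partner is a terminal alkyne, with a hydrogen on C5 and a group on C10.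

In the methyl member and in the trifluoromethyl member alike, two bonds form: O2-C10 and C6-C5. As drawn, no bond breaks outright. O2-C8 drops to a single bond, C4-C6 drops to a single bond, and C8-C4 rises to a double bond. The triple bond C10-C5 becomes a double bond.

The one group that is changed stands on C10: a methyl group in the methyl member, a trifluoromethyl group in the trifluoromethyl member. It sits directly on a reacting atom, and C10 gains the new bond to O2.

Each product is a six-membered ring of O2, C8, C4, C6, C5 and C10, with O1 as the carbonyl oxygen on C6. The two carbons bonded to O2 carry a trifluoromethyl group and a methyl group in the product of the methyl member, and two trifluoromethyl groups in the product of the trifluoromethyl member.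

Each structure is the one optimised in the gas phase, and the solvent model is laid on it by a single point; the numbers compared are electronic energies at B3LYP-D3(BJ)/def2-SVP; no lower barrier is named where the two lie within 1.0 kcal/mol; a barrier means, for both members, the height above the separated molecules.

For the methyl member the barrier in the gas phase is 9.8 kcal/mol, for the trifluoromethyl member it is 14.8 kcal/mol: the two lie 5.0 kcal/mol apart, and the methyl member has the lower barrier.

In a conductor-like polarizable continuum model of toluene the barrier is 10.8 kcal/mol for the methyl member and 16.1 kcal/mol for the trifluoromethyl member; between the two lies a gap of 5.3 kcal/mol, the methyl member being the lower.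

The barriers move by +1.0 kcal/mol for the methyl member and by +1.3 kcal/mol for the trifluoromethyl member between the gas phase and the conductor-like model of toluene; taken as the trifluoromethyl member's barrier less the methyl member's, the gap is +5.0 kcal/mol in the gas phase and +5.3 kcal/mol in the conductor-like model of toluene, a move of 0.3 kcal/mol.

Across 299 counted pairs of 216 reactions in this class, the same change of medium moves a barrier by 1.4 kcal/mol in the median and a pair's gap by 0.2 kcal/mol, sizes without sign; eight of ten gaps move by 0.4 kcal/mol or less; the order that is called in the gas phase, in 196 pairs, stands in the conductor-like model of toluene in 181, is turned round in none and is too close to call in 15; the count holds this pair too.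

As for a further pair of this class, the gap in the gas phase carries over to the conductor-like model of toluene as it is, within 0.4 kcal/mol in eight cases of ten; the barriers themselves move at least twice as far: 1.4 kcal/mol in the median against 0.2 kcal/mol; how true the continuum model is lies outside these numbers.

With 0.3 kcal/mol, the move of this pair's gap lies within the 0.4 kcal/mol that eight of ten keep; and the order stands: the lower barrier is the methyl member's in the gas phase and in the conductor-like model of toluene.

How often such an estimate holds was counted on some computed cases of the class; for further cases it may hold less often.

On the same geometries the more reliable ωB97M-V/def2-TZVP gives gas-phase barriers of 17.4 kcal/mol for the methyl member and 22.8 kcal/mol for the trifluoromethyl member.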